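The groups at the reacting atoms can be read from the drawing, `C[C@]1(c2ccc(F)cc2)C[C@@H:4]2[C:8](=O)[O:5][C@H:3]1[CH:2]=[CH:6]2>>O=[C:8]=[O:5].C[C@]1(c2ccc(F)cc2)C[CH:4]=[CH:6][CH:2]=[CH:3]1`. C3 carries one hydrogen and is joined to O5, to the alkene carbon C2 and to an unlabelled quaternary carbon that holds a methyl group and a para-fluorophenyl group. C4 carries one hydrogen and is joined to the carbonyl carbon C8, to the alkene carbon C6 and to an unlabelled methylene group, whose other bond runs to that same quaternary carbon. C2 and C6 each bear one hydrogen and share a double bond. The reactant is a cyclic ester: C8 holds a carbonyl oxygen and O5, and the two atoms C8 and O5 link C4 to C3. In the reaction C4-C8 breaks and C3-O5 breaks, O5-C8 rises to a double bond, and C8 leaves with both its oxygens as carbon dioxide. The other product is a ring of six carbons. In it C4-C6 rises to a double bond, C2-C3 rises to a double bond and C6-C2 drops to a single bond, and each of C3 and C4 now bears a double bond in place of its link to the ester unit.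

The numbers of 30 reactions of our own computing, each, as drawn, a retro-Diels-Alder loss of carbon dioxide from the bicyclic adduct of a 2-pyrone and an alkene, stand together on a card (a summary in numbers, counted over reactions of one class) of this reaction's class; these reactions all start from the adduct of 2-pyrone or methyl 2-pyrone-5-carboxylate and a 1,1-disubstituted alkene. All energies here are electronic, at ωB97M-V/def2-TZVP//B3LYP-D3(BJ)/def2-SVP in the gas phase, and a barrier is measured from the minimum at the reactant end of the path. On the card the middle eight tenths of the barriers run from 35.9 kcal/mol to 39.7 kcal/mol, around a median of 38.0 kcal/mol. Estimating each member by the median of all the others gives a mean absolute error of 1.2 kcal/mol, and 80% of the members come out within two kcal/mol. The other members' median gives this reaction 37.9 kcal/mol. This reaction's calculated barrier is 38.8 kcal/mol. This barrier lies inside the span in which eight of ten of the card's barriers lie. The estimate missed by 0.9 kcal/mol, too low; that is smaller than the card's mean error of 1.2 kcal/mol. At the saddle point, for C4-C8 eight of ten of the card's reactions have 1.77 Å to 1.84 Å, the card estimates 1.82 Å, and the calculation gives 1.76 Å; for C3-O5 eight of ten of the card's reactions have 2.11 Å to 2.23 Å, the card estimates 2.16 Å, and the calculation gives 2.23 Å.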